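Notes on this step, for later use. Start with the frontier orbital energies of the two molecules in `C1COC([C:4]#[N+:6][S-:1])O1.[CH2:8]=[O:7]>>C1COC([C:4]2=[N:6][S:1][CH2:8][O:7]2)O1`. Partner A is `[S-:1][N+:6]#[C:4]C1OCCO1`, which bears S1, C4 and N6, and partner B is `[CH2:8]=[O:7]`, which bears O7 and C8. In the calculation, partner A has the HOMO of partner A at -6.0 eV at B3LYP-D3(BJ)/def2-SVP and the LUMO of partner A at -0.7 eV at B3LYP-D3(BJ)/def2-SVP. Partner B has the HOMO of partner B at -7.4 eV at B3LYP-D3(BJ)/def2-SVP and the LUMO of partner B at -1.3 eV at B3LYP-D3(BJ)/def2-SVP. Which pairing of filled and empty orbitals has the narrower gap? The gap from the HOMO of partner A to the LUMO of partner B at B3LYP-D3(BJ)/def2-SVP, 4.7 eV, is smaller than the gap from the HOMO of partner B to the LUMO of partner A at B3LYP-D3(BJ)/def2-SVP, 6.7 eV.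

The step drawn here, read from left to right, is a 1,3-dipolar cycloaddition of a nitrile sulfide to a carbonyl group.

Now the drawing. C4-O7 and S1-C8 are the two bonds that form. C4-N6, drawn triple, is drawn double in the product, and O7-C8 drops to a single bond. The product holds a new five-membered ring with one sulfur, one nitrogen and one oxygen. The substituent is a saturated five-membered ring with two oxygens. It stays on C4 through the carbon between those oxygens. Open questions: how far have the new bonds come at the saddle point, which way does charge move, what does the bending cost, and how high is the climb?

The saddle point, with a single imaginary frequency of 337i cm-1, has 2.02 Å for C4-O7 and 2.49 Å for S1-C8 at the transition state. For scale, the optimised structure at the other end has C4-O7 at 1.36 Å at the product end of the path and S1-C8 at 1.87 Å. The bond orders are of Wiberg's kind, in the IAO basis and the charges are IAO charges, at B3LYP-D3(BJ)/def2-SVP. How far has each bond come? C4-O7 has made 26% of its change in bond order at the transition state, and S1-C8 has made 39% of its change in bond order. Where on the path does this point lie? This is an early transition state, and the path runs in one stage.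

Which way does charge move? Partner A has given up 0.18 e of charge at the transition state, and partner B has taken up 0.18 e of charge at the transition state.

On to energies. Unless something else is named, barriers are counted from the complex of the two partners and given in enthalpy, in the gas phase, at ωB97M-V/def2-TZVP//B3LYP-D3(BJ)/def2-SVP. What does it cost to bend each partner into shape? The electronic distortion energy of partner B at B3LYP-D3(BJ)/def2-SVP in the gas phase, 5.5 kcal/mol, is smaller than that of partner A, 17.3 kcal/mol. The same saddle point has an electronic interaction energy of -26.4 kcal/mol between the two distorted partners at the transition state at B3LYP-D3(BJ)/def2-SVP in the gas phase.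

How high is the climb? The calculation gives a barrier of 7.7 kcal/mol at ωB97M-V/def2-TZVP//B3LYP-D3(BJ)/def2-SVP in the gas phase, in enthalpy, above the complex of the two partners. Where does the step end? It comes out with a -36.7 kcal/mol reaction energy at ωB97M-V/def2-TZVP//B3LYP-D3(BJ)/def2-SVP in the gas phase, in enthalpy, between the minima at the two ends of the path.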